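`C/N=[CH:9]\[C:2](=[O:6])[NH:8]C`

Take the bonds to be made and broken, N8-C9, C2-C9 and N8-C2, and read them off the reaction as drawn: `C/N=[CH:9]\[C:2](=[O:6])[NH:8]C>>[O+:6]#[C-:2].C/N=[CH:9]\[NH:8]C`. A carbon-nitrogen bond forms, a carbon-carbon bond breaks, a carbon-nitrogen bond breaks and a carbon-oxygen double bond becomes a triple bond: this step and the other members of its class, steps that start from one molecule, taken from a public data set and computed anew, share this pattern of bonds. Of a structure only the changing bonds, and which of them have an atom in common, decide on membership; 10 non-hydrogen atoms is the largest member's size.

You have one molecule on the left and two on the right. What is the molecule on the left? It is an open chain, a secondary amide with an imine carbon joined directly to its carbonyl carbon. What sits at the reacting atoms? C2 has three neighbours: O6, held by a double bond, N8 and C9. N8 bears one hydrogen and a methyl group. C9 bears one hydrogen and is joined by a double bond to an unlabelled nitrogen, which carries the second methyl group of the chain. O6 has C2 as its sole neighbour.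

Where does C2 end up? You find it with O6 in carbon monoxide, where C2-O6 is drawn as a triple bond, with a negative formal charge on C2 and a positive one on O6. And the rest of the chain? It is now a formamidine: the new N8-C9 bond gives C9 two nitrogen neighbours, and N8 bears C9 in place of C2.

Both barriers count from the minimum at the reactant end of the path, at B3LYP-D3(BJ)/def2-SVP, with geometries and harmonic frequencies of that level, as an ideal gas at 298.15 K and 1 atm; in this class one molecule passes through the saddle point. The Gibbs free energy of activation is the electronic barrier plus the changes in zero-point energy and thermal enthalpy, plus the entropy term, which is minus the temperature times the change in entropy. This step has an electronic barrier of 76.0 kcal/mol; in free energy it stands at 74.3 kcal/mol: a correction of -1.7 kcal/mol. 61 of this class's steps give a median correction of -2.4 kcal/mol; their middle four fifths span -3.4 kcal/mol to -1.4 kcal/mol; the step told here lies inside that range. Taking 2.4 kcal/mol off the electronic barrier of each of these steps gave the one in free energy to within 1.0 kcal/mol in at least four cases in five: the margin to keep. The rule's answer for this step is 73.6 kcal/mol, the calculated barrier 74.3 kcal/mol; they part by 0.7 kcal/mol: inside the margin.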